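`O=[C:5]1[CH:3]=[CH:6][C@H:1]1Cc1ccccc1>>O=[C:5]=[CH:3]/[CH:6]=[CH:1]\Cc1ccccc1`

`C[Si](C)(C)O[C@@H:1]1[CH:6]=[CH:3][C:5]1=O>>C[Si](C)(C)O/[CH:1]=[CH:6]\[CH:3]=[C:5]=O`

As drawn, from left to right, either reaction is an electrocyclic ring opening of a cyclobutenone to a vinylketene.

One thing separates the two structures: the group on C1. The benzyl member carries a methylene bridge to a phenyl ring there, and the trimethylsiloxy member carries an oxygen bonded to a silicon atom with three methyl groups. The rest of each starting material is the same four-membered ring, a cyclobutenone. C5 is the ketone carbon, C3 and C6 are the two alkene carbons, and C1 is the saturated ring carbon, bonded to C5 and C6 and bearing one hydrogen. In both reactions the ring opens at one bond: C5-C1 breaks. C5-C3 rises to a double bond, C6-C1 rises to a double bond, and C3-C6 drops to a single bond. The changed group stands directly on C1, one of the two atoms of the bond that breaks. The phenyl ring and the silicon atom each stand one atom out from C1. Each product is an open chain. C5 now has double bonds to its oxygen and to C3, C3 is joined to C6 by a single bond, and C6 is double-bonded to C1, which still holds the group.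

A barrier means, for both members, the height above the reactant at its lowest located minimum; no lower barrier is named where the two lie within 1.0 kcal/mol; the energies in both media rest on the geometries optimised in the gas phase; all barriers here are electronic energies from one level, B3LYP-D3(BJ)/def2-SVP.

For the benzyl member the barrier in the gas phase is 29.2 kcal/mol, for the trimethylsiloxy member it is 34.1 kcal/mol: the benzyl member has the lower barrier, by 4.9 kcal/mol.

In a conductor-like polarizable continuum model of toluene, the benzyl member has a barrier of 30.0 kcal/mol and the trimethylsiloxy member one of 34.5 kcal/mol: the benzyl member has the lower barrier, by 4.5 kcal/mol.

The barriers move by +0.8 kcal/mol for the benzyl member and by +0.4 kcal/mol for the trimethylsiloxy member between the gas phase and the conductor-like model of toluene: the gap (the trimethylsiloxy member's barrier less the benzyl member's) goes from +4.9 kcal/mol to +4.5 kcal/mol and so moves by 0.4 kcal/mol.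

With 350 pairs of 307 reactions of this class counted, the same change of medium moves a barrier by 0.8 kcal/mol in the median and a pair's gap by 0.2 kcal/mol, sizes without sign; eight of ten gaps move by 0.4 kcal/mol or less; of the 237 pairs whose gap is called in the gas phase, the order in the conductor-like model of toluene is the same in 224, the reverse in none and too close to call in 13; this pair is among those counted.

If a further pair of this class is in question, take the gap in the gas phase as the estimate of the gap in the conductor-like model of toluene, usually to within 0.4 kcal/mol; a barrier by itself moves by 0.8 kcal/mol in the median, at least twice as far as a gap (0.2 kcal/mol); how true the continuum model is lies outside these numbers.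

This pair's own move of the gap, 0.4 kcal/mol, lies within the 0.4 kcal/mol that covers eight cases of ten; the order of the two holds, with the benzyl member the lower in the gas phase as in the conductor-like model of toluene.

How often such an estimate holds was counted on some computed cases of the class; for further cases it may hold less often.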